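`FC(F)(F)[C:8]([CH:2]=[CH2:1])=[CH2:9].FC[CH:6]=[O:4]`

Start with what sits on the reacting atoms. The diene carries a trifluoromethyl group on C8, and C8 is bonded to the terminal carbon C9. The aldehyde carries a fluoromethyl group on its carbonyl carbon C6. Here is the step as drawn: `FC(F)(F)[C:8]([CH:2]=[CH2:1])=[CH2:9].FC[CH:6]=[O:4]>>FC[C@@H:6]1[CH2:9][C:8](C(F)(F)F)=[CH:2][CH2:1][O:4]1`.

As drawn, from left to right, this step is a hetero-Diels-Alder reaction of a diene with a heterodienophile.

Which bonds change? C9-C6 forms, and C1-O4 forms, so a ring of six atoms closes. C8-C2 rises to a double bond. C9-C8 drops to a single bond, C2-C1 drops to a single bond, and C6-O4 drops to a single bond.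

What might you forecast from the drawing alone? The forecaster reasoned that the trifluoromethyl group would pull electron density from the diene and that the fluoromethyl group would make the aldehyde carbon more electrophilic. The forecaster judged both partners to be electron-poor, and it concluded that the barrier should sit above that of an unsubstituted diene with a plain aldehyde. The forecaster expected a clearly exothermic step, since two pi bonds would be traded for two sigma bonds. It thought the strong carbon-oxygen pi bond and the lost conjugation of the diene would keep that exothermicity moderate.

Now to the calculation. First fix the terms: here the level is ωB97M-V/def2-TZVP//B3LYP-D3(BJ)/def2-SVP in the gas phase, energies are told in electronic energy and a barrier is measured from the separated molecules, save where something else is named. So how high is the climb? The calculation finds a barrier that comes to 22.2 kcal/mol in electronic energy above the separated molecules at ωB97M-V/def2-TZVP//B3LYP-D3(BJ)/def2-SVP in the gas phase. The blind forecast of 25.0 kcal/mol for the barrier in electronic energy above the separated molecules at ωB97M-V/def2-TZVP//B3LYP-D3(BJ)/def2-SVP in the gas phase came out 2.8 kcal/mol too high.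

What does that number count from? You have just met the separated molecules as one zero. A second zero is the complex of the two partners, the minimum at the reactant end of the path. Start there and you get a barrier that comes to 25.7 kcal/mol in electronic energy above the complex of the two partners at ωB97M-V/def2-TZVP//B3LYP-D3(BJ)/def2-SVP in the gas phase. Counted from the complex of the two partners the barrier in electronic energy at B3LYP-D3(BJ)/def2-SVP in the gas phase is 5.8 kcal/mol higher than counted from the separated molecules. Keep basis-set superposition in mind: with a double-zeta basis, partners that sit close use each other's basis functions, so the complex and the saddle point both come out a few kcal/mol too low relative to the separated molecules.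

Now keep the structures and change only the level. What do you see?

Level after level on the same structures (the saddle point and the minima on both sides, from B3LYP-D3(BJ)/def2-SVP), the barrier in electronic energy above the separated molecules in the gas phase reads 15.1 kcal/mol at B3LYP-D3(BJ)/def2-SVP, 14.5 kcal/mol at B3LYP-D3(BJ)/6-31G(d), 20.5 kcal/mol at B3LYP-D3(BJ)/def2-TZVP, 23.6 kcal/mol at ωB97X-D/def2-TZVP and 22.2 kcal/mol at ωB97M-V/def2-TZVP. Step by step, going from B3LYP-D3(BJ)/def2-SVP to B3LYP-D3(BJ)/6-31G(d)//B3LYP-D3(BJ)/def2-SVP, in electronic energy in the gas phase, moves the barrier, counted from the separated molecules, by 0.6 kcal/mol: the two values count as about the same. Next, going from B3LYP-D3(BJ)/def2-SVP to B3LYP-D3(BJ)/def2-TZVP//B3LYP-D3(BJ)/def2-SVP, in electronic energy in the gas phase, raises the barrier, counted from the separated molecules, by 5.4 kcal/mol. Then, going from B3LYP-D3(BJ)/def2-SVP to ωB97X-D/def2-TZVP//B3LYP-D3(BJ)/def2-SVP, in electronic energy in the gas phase, raises the barrier, counted from the separated molecules, by 8.5 kcal/mol.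

Where does the step lead? The path has a -27.7 kcal/mol reaction energy in electronic energy between the minima at the two ends of the path at ωB97M-V/def2-TZVP//B3LYP-D3(BJ)/def2-SVP in the gas phase. It also has a -26.4 kcal/mol reaction energy in electronic energy between the minima at the two ends of the path at B3LYP-D3(BJ)/def2-SVP in the gas phase. The two sides show a -33.0 kcal/mol reaction energy in electronic energy between the separate, relaxed molecules of the two sides at ωB97M-V/def2-TZVP//B3LYP-D3(BJ)/def2-SVP in the gas phase. Concerning the energy of the whole step, the blind forecast of -26.0 kcal/mol for the reaction energy in electronic energy between the separate, relaxed molecules of the two sides at ωB97M-V/def2-TZVP//B3LYP-D3(BJ)/def2-SVP in the gas phase came out 7.0 kcal/mol too high.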